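What does it cost to join these two small molecules, and where on the way does the saddle point lie? I start from the drawing: `C[C:5]#[N+:9][S-:2].C[N:1]=[CH2:8]>>C[C:5]1=[N:9][S:2][N:1](C)[CH2:8]1`. As drawn, from left to right, this step is a 1,3-dipolar cycloaddition of a nitrile sulfide to an imine. This way round is computed here as a rival to the other one; whether partners of these two kinds take it in an experiment is not said here. Partner A is `C[C:5]#[N+:9][S-:2]`, which bears S2, C5 and N9, and partner B is `[CH2:8]=[N:1]C`, which bears N1 and C8.

I read the left side. In partner A, C5 carries a methyl group, N9 sits between C5 and S2, and S2 is the terminal atom. As drawn, N9 bears a positive charge and S2 a negative one. In partner B, N1 carries a methyl group and C8 is a methylene end, with a double bond between them. On the right I see a ring of five atoms. Two bonds form: C5-C8 and S2-N1. C8-N1 drops to a single bond. C5-N9 is drawn triple on the left and double on the right. No hydrogen moves. Both ends of partner A have to reach partner B. I commit to those two contacts and ask three things. How far has each new bond come at the saddle point? Which partner gives electrons? What does it cost to bend each partner into shape?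

Geometry comes first. The saddle point shows lengths of 2.08 Å for C5-C8 and 2.63 Å for S2-N1 at the transition state. The closed ring has C5-C8 measuring 1.53 Å at the product end of the path and S2-N1 measuring 1.76 Å. The saddle structure carries a single imaginary frequency of 405i cm-1.

Next I want a scale for progress. The bond orders are of Wiberg's kind, in the IAO basis and the charges are IAO charges, at B3LYP-D3(BJ)/def2-SVP. For the new bonds I find a C5-C8 bond order of 0.37 at the transition state and an S2-N1 bond order of 0.28. The two drawn multiple bonds carry a C5-N9 bond order of 2.10 and a C8-N1 bond order of 1.62. C5-C8 has covered 38% of the way to its product bond order, and S2-N1 has covered 29% of the way to its product bond order. The two forming bonds have made 34% of their change in bond order on average. I note a synchronicity of 0.87 at the transition state. This is an early transition state, and the path runs in one stage.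

Now the electrons. Partner A has given up 0.09 e of charge at the transition state, and partner B has taken up 0.09 e of charge at the transition state. I check the atom with the drawn negative sign: S2 shows a charge of -0.15 e on S2 at the reactant end of the path and a charge of 0.09 e on S2 at the transition state. I look at the orbitals next. The gap from the HOMO of partner A to the LUMO of partner B at B3LYP-D3(BJ)/def2-SVP, 5.5 eV, is smaller than the gap from the HOMO of partner B to the LUMO of partner A at B3LYP-D3(BJ)/def2-SVP, 6.7 eV.

Now the height of the climb. The level is ωB97X-D/def2-TZVP//B3LYP-D3(BJ)/def2-SVP in the gas phase and the energies are given in electronic energy, unless something else is named; a barrier is counted from the separated molecules. The calculation gives a barrier in electronic energy above the separated molecules at ωB97X-D/def2-TZVP//B3LYP-D3(BJ)/def2-SVP in the gas phase that comes to 18.2 kcal/mol.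

What goes into a climb like this one? I split it into its parts. The electronic distortion energy of partner B at B3LYP-D3(BJ)/def2-SVP in the gas phase, 7.3 kcal/mol, is smaller than that of partner A, 18.9 kcal/mol. The 18.9 kcal/mol of electronic energy to distort partner A, the 7.3 kcal/mol of electronic energy to distort partner B and the electronic interaction energy of -15.0 kcal/mol between them add up to the barrier of 11.2 kcal/mol in electronic energy above the separated molecules at B3LYP-D3(BJ)/def2-SVP in the gas phase.

One question remains: where does the step end? The closed ring comes with a reaction energy in electronic energy between the separate, relaxed molecules of the two sides at ωB97X-D/def2-TZVP//B3LYP-D3(BJ)/def2-SVP in the gas phase that comes to -34.4 kcal/mol.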